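`CC(C)O/[CH:5]=[CH:1]\[CH2:9][O:8][C:3]#[N:6]>>CC(C)O[C@@H:5]([CH:1]=[CH2:9])[N:6]=[C:3]=[O:8]`

`O=[N+]([O-])c1cccc(/[CH:5]=[CH:1]\[CH2:9][O:8][C:3]#[N:6])c1>>O=[N+]([O-])c1cccc([C@@H:5]([N:6]=[C:3]=[O:8])[CH:1]=[CH2:9])c1`

The two reactions shown share their class: either one, taken from left to right as drawn, is a [3,3]-sigmatropic rearrangement of an allylic cyanate or thiocyanate to an isocyanate or isothiocyanate.

Both the isopropoxy member and the 3-nitrophenyl member share one labelled chain of atoms: C5, C1, C9, O8, C3 and N6. On the left-hand side of each stands an allylic cyanate: C5 is double-bonded to C1, C1 is attached to the methylene carbon C9, and C9 carries O8, which bears the cyano group made up of C3 and N6. On the right-hand side of each stands an isocyanate, its nitrogen N6 attached to C5, with a terminal vinyl group of C1 and C9 on the same carbon. The bond N6-C5 forms, and the bond O8-C9 breaks. C1-C5 drops to a single bond, and C9-C1 rises to a double bond. C3-O8 also rises to a double bond, and the triple bond N6-C3 becomes a double bond. The one changed group stands on C5 on each side, directly on an atom whose bonds change. In the isopropoxy member this group is attached to C5 through its oxygen. In the 3-nitrophenyl member it is attached through a ring carbon, and the nitro group stands further off, at the meta position of the ring.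

The structures of reactants and products were optimised once, at B3LYP-D3(BJ)/def2-SVP, and their harmonic frequencies come from that level too; neither the level nor the medium changes: each number is a reaction energy at B3LYP-D3(BJ)/def2-SVP in the gas phase; right-hand side less left-hand side, taken between the reactant and the product, each at its lowest located minimum: that is either member's reaction energy; two reaction energies within 1.0 kcal/mol of each other are too close to call; otherwise the more negative one is named as the lower; in the free energies the temperature is 298.15 K and each molecule is an ideal gas at 1 atm.

In electronic energy, -25.0 kcal/mol is computed as the reaction energy of the isopropoxy member, -27.9 kcal/mol as that of the 3-nitrophenyl member; the difference comes to 2.9 kcal/mol, and the lower value belongs to the 3-nitrophenyl member.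

For the reaction energy in free energy the calculation returns -25.6 kcal/mol for the isopropoxy member and -28.9 kcal/mol for the 3-nitrophenyl member; the 3-nitrophenyl member's reaction energy is the lower of the two, by 3.3 kcal/mol.

The difference, the 3-nitrophenyl member's reaction energy less the isopropoxy member's, is itself a reaction energy: that of a formal exchange, the 3-nitrophenyl member's reaction run forwards and the isopropoxy member's run backwards.

The step from electronic energy to free energy changes the reaction energy of the isopropoxy member by -0.6 kcal/mol and that of the 3-nitrophenyl member by -1.0 kcal/mol: the difference goes from -2.9 kcal/mol to -3.3 kcal/mol, a change of 0.4 kcal/mol.

For 205 pairs from 147 reactions of the class, the median sizes are 0.6 kcal/mol for the shift of a reaction energy and 0.7 kcal/mol for the change of a difference; in eight pairs out of ten the change stays at 1.3 kcal/mol or less; a lower member can be named in electronic energy in 151 pairs: in free energy the same member is lower in 121, the other in none, and the call is too close in 30; this pair was itself counted.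

In the case of one more pair from this class, take the difference in free energy to be its value in electronic energy: within 1.3 kcal/mol of that value eight times out of ten; of the 151 ranked pairs the ranking survives in 121; single reaction energies are shifted no more than differences in this class: 0.6 kcal/mol against 0.7 kcal/mol in the median; the accuracy of the harmonic treatment is not what these counts test.

This pair: a change of 0.4 kcal/mol in the difference, within the 1.3 kcal/mol that covers eight pairs in ten; the ranking is the same both times: the 3-nitrophenyl member lies lower in electronic energy and in free energy.

How often such an estimate holds was counted on some computed cases of the class; for further cases it may hold less often.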